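In this case the reacting atoms can be placed from the drawn structures alone. The first molecule, `N#C[C:4]#[N+:8][O-:7]`, has a cyano group on C4, and C4 is joined to N8, which bears a formal positive charge and is joined in turn to O7, the terminal oxygen with a formal negative charge. The second molecule, `COC(=O)[C:2](Br)=[CH2:5]`, has its double bond between C2 and C5. C2 carries both the bromine and the ester group, whereas C5 is a bare methylene end. The two ends of the first molecule can therefore meet the two ends of the second in two ways, and two bonds form on either path. On the substituted carbon at oxygen path, C4-C5 forms and O7-C2 forms, giving `COC(=O)[C@@:2]1(Br)[O:7][N:8]=[C:4](C#N)[CH2:5]1`, in which C2 stands next to the ring oxygen. On the substituted carbon at carbon path, C4-C2 forms and O7-C5 forms, giving `COC(=O)[C@:2]1(Br)[C:4](C#N)=[N:8][O:7][CH2:5]1`, in which C2 stands next to the ring carbon that bears the cyano group. Each product holds a ring of five atoms, and in each C2-C5 drops to a single bond and C4-N8 drops from a triple to a double bond.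

From these structures one would expect the choice to turn on which end of the three-atom unit meets C2. The forecaster reasoned that the cyano group on C4 would make that carbon the larger end of the unit. It reasoned that C4 arriving at C2 would press the cyano group against the bromine and the ester group, and that the small oxygen end would tolerate those neighbours better. The forecaster thought that this penalty would be the main one for the path joining C4 to C2. It also reasoned that the cyano group would make C4 the electrophilic end, and that C4 should seek the methylene C5. The forecaster expected that the substituted carbon at oxygen path would have the lower barrier, and it guessed a definite figure for the gap.

Energies are given in electronic energy at ωB97M-V/def2-TZVP//B3LYP-D3(BJ)/def2-SVP in the gas phase, unless something else is named, and a barrier is counted from the separated molecules. The blind forecast that the substituted carbon at oxygen path would have the lower barrier holds: the barrier in electronic energy above the separated molecules at ωB97M-V/def2-TZVP//B3LYP-D3(BJ)/def2-SVP in the gas phase on the substituted carbon at carbon path, 13.7 kcal/mol, is higher than that on the substituted carbon at oxygen path, 11.6 kcal/mol. Turning to the size of the gap, the blind forecast of 3.0 kcal/mol for the gap by which the substituted carbon at oxygen path would lie below the other, both barriers taken in electronic energy above the separated molecules at ωB97M-V/def2-TZVP//B3LYP-D3(BJ)/def2-SVP in the gas phase, came out 0.9 kcal/mol too large, which counts as a hit.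

In the calculation, the substituted carbon at oxygen path is favoured over the substituted carbon at carbon path, of the paths computed: the barrier in electronic energy above the separated molecules at ωB97M-V/def2-TZVP//B3LYP-D3(BJ)/def2-SVP in the gas phase of the substituted carbon at oxygen path lies 2.1 kcal/mol below that of the substituted carbon at carbon path.

What separates the two transition states? For the description that comes next, by bond order is meant the Wiberg bond order in the IAO basis, by charge the IAO charge, at B3LYP-D3(BJ)/def2-SVP. As to their position on the path, the transition state is early in both paths. Bond by bond, C4-C5 stands at 32% of its change in bond order at the transition state of the substituted carbon at oxygen path, and O7-C2 stands at 16% of its change in bond order. Put side by side, C4-C5 is further along than O7-C2 at the transition state of the substituted carbon at oxygen path. Turning to the rival path, C4-C2 stands at 28% of its change in bond order at the transition state of the substituted carbon at carbon path, and O7-C5 stands at 30% of its change in bond order. By the same measure, O7-C5 and C4-C2 are about equally far along at the transition state of the substituted carbon at carbon path.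

The charges can be read in the same way, beginning with the atoms of the three-atom unit. The two paths are about the same in the charge on C4 and the charge on O7, all at the transition state. For the alkene carbons the calculation has -0.27 e on C5 at the transition state of the substituted carbon at oxygen path and -0.09 e on C2. Beside these stand -0.13 e on C2 at the transition state of the substituted carbon at carbon path and -0.20 e on C5.

The two products offer a further comparison: the reaction energy in electronic energy between the separate, relaxed molecules of the two sides at ωB97M-V/def2-TZVP//B3LYP-D3(BJ)/def2-SVP in the gas phase on the substituted carbon at carbon path, -47.9 kcal/mol, is higher than that on the substituted carbon at oxygen path, -50.8 kcal/mol. For the two transition states a second pair of barriers remains: the barrier in electronic energy above the separated molecules at B3LYP-D3(BJ)/def2-SVP in the gas phase on the substituted carbon at oxygen path, 7.8 kcal/mol, is lower than that on the substituted carbon at carbon path, 10.2 kcal/mol.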